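Start with the drawing, `C[C:6](=O)[OH:4].N[CH:5]=O>>C[C:6](=O)[C:5](N)=O.[OH2:4]`: C6 is the carbonyl carbon of acetic acid and carries a methyl group and the hydroxyl oxygen O4, while C5 is the carbonyl carbon of formamide and carries an amino group and the hydrogen H5. This step is classed by the bonds that change in it: a carbon-carbon bond forms, a hydrogen-oxygen bond forms, a carbon-hydrogen bond breaks and a carbon-oxygen bond breaks; the other members are steps that start from two molecules, taken from a public data set and computed anew, that share this pattern. For the class it counts which bonds change and which of them share an atom, nothing else in the molecules; no member has more than 10 non-hydrogen atoms.

Both reacting carbons are carbonyl carbons, but of different groups: an acid on one side, an amide on the other. O4 also carries one hydrogen of its own, and H5 is the one hydrogen on C5. On the acetic acid side, C6-O4 breaks, and the hydroxyl group is lost from C6 as a unit. On the formamide side, C5-H5 breaks. H5 is taken up by O4, where O4-H5 forms, and C6-C5 is the new bond between the two carbonyl carbons. At the saddle point the reacting atoms C6, O4, H5 and C5 form a ring of four atoms. New in the products is a carbon-carbon bond joining two carbonyl groups, in `C[C:6](=O)[C:5](N)=O`: C6 now bears the methyl group, its oxygen and C5, and C5 bears the amino group, its oxygen and C6. O4 now bears two hydrogens, the former H5 and the one it had, as water, `O`.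

The two barriers are taken from the separated molecules; one level serves throughout, B3LYP-D3(BJ)/def2-SVP, for geometries and harmonic frequencies too; free energies are for ideal gases at 1 atm each, 298.15 K; in this class two molecules meet at the saddle point. To reach a free energy of activation the electronic barrier is corrected for zero-point energy, for thermal enthalpy and, through minus the temperature times its change, for entropy. This step has an electronic barrier of 67.6 kcal/mol; in free energy it stands at 77.2 kcal/mol: a correction of +9.6 kcal/mol. By itself the entropy term is +12.6 kcal/mol: two molecules that moved freely are one unit at the saddle point, and that motion is now vibration. Over 71 counted steps of the class: a median correction of +8.2 kcal/mol, +6.4 kcal/mol to +9.4 kcal/mol for four in five; this step's correction lies over that range. An estimate for a further step of the class: its electronic barrier and 8.2 kcal/mol on top, give or take 1.8 kcal/mol; at least four counted steps in five bear that out. Here: 67.6 kcal/mol plus 8.2 kcal/mol makes 75.8 kcal/mol, against 77.2 kcal/mol computed: 1.4 kcal/mol apart, inside the margin; the margin is the longer of that range's two sides from the median, so a step beyond the end nearer the median can still lie inside it.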